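The bonds to be made and broken can be read from the drawn reaction, `C=CC[N+:1](=[CH2:3])[O-:9].C[C:5](C)=[CH2:6]>>C=CC[N:1]1[CH2:3][C:5](C)(C)[CH2:6][O:9]1`. The step drawn here, read from left to right, is a 1,3-dipolar cycloaddition of a nitrone to an alkene. C3-C5 forms and O9-C6 forms, and no bond breaks outright. C3-N1 drops to a single bond, and C5-C6 drops to a single bond. N1-O9 is drawn as a single bond on both sides of the arrow.

The nitrone, `C=CC[N+:1](=[CH2:3])[O-:9]`, has its three reacting atoms in a row: C3, N1 and O9. C3 is a methylene end that carries two hydrogens and no other group. N1 bears the formal positive charge and carries an allyl group. O9 bears the formal negative charge and is bonded to N1 alone. The double bond of the allyl group is separated from N1 by one methylene carbon, and it is drawn the same on both sides of the arrow.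

The alkene, `[CH2:6]=[C:5](C)C`, has two unlike ends. C5 carries two methyl groups, and C6 is a methylene end with two hydrogens. As drawn, the substituted alkene carbon is joined to the carbon of the nitrone, and the unsubstituted alkene carbon is joined to the oxygen.

The product, `C=CC[N:1]1[CH2:3][C:5](C)(C)[CH2:6][O:9]1`, is a saturated five-membered ring that runs from N1 through C3, C5, C6 and O9 and back to N1. Its N1 is neutral, with three single bonds: to C3, to O9 and to the allyl group. C5 has four carbon neighbours: C3, C6 and the two methyl groups. C3 and C6 are methylene carbons of the ring, the one bonded to nitrogen and the other to oxygen.

The substituents at the reacting atoms are therefore few. The two methyl groups sit on C5 and the allyl group sits on N1, while C3, C6 and O9 carry no carbon substituent in the two starting molecules. The drawn structures fix these connections and the formal charges at the two ends of the path. At the saddle point the reacting atoms N1, C3, C5, C6 and O9 form a ring of five atoms.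

How far a bond has come means the share that it has made of its change in Wiberg bond order between the path's two ends; energies are electronic, at B3LYP-D3(BJ)/def2-SVP, in the gas phase, counted from the complex of the two partners. 17.8 kcal/mol up to the saddle point, -21.4 kcal/mol from end to end of the path. At the saddle point C3-C5 measures 2.15 Å (bond order 0.40) and O9-C6 measures 2.13 Å (bond order 0.36). There the two forming bonds have come 40% of their way on the mean; in its class, 415 steps computed alike, the median is 39% and eight of ten lie between 30% and 42%: this step lies inside that span. Cut in two at their median reaction energy, -20.9 kcal/mol, these steps part so: the more downhill half has its saddle points at a median of 37%, the other half at 41%: in this class the bonds have come less far at the saddle points of the more downhill steps; this step is of the more downhill half. Three classes computed alike, in the order of their median reaction energies, each with that median and with the median of how far the bonds have come at its saddle points: an intramolecular Diels-Alder reaction, 166 steps: -36.3 kcal/mol, 35%; this step's class, 415 steps: -20.9 kcal/mol, 39%; a 1,5-shift of an acyl group between the two oxygens of an enol ester of a 1,3-dicarbonyl compound, 73 steps: +0.3 kcal/mol, 50%.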